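Start with what has to be made and broken in `C=C/[CH:8]=[N+:3](/C)[O-:7].N#C/[CH:9]=[CH:6]\C#N>>C=C[C@@H:8]1[N:3](C)[O:7][C@@H:6](C#N)[C@H:9]1C#N`. Two bonds have to form, C8-C9 and O7-C6. C8-N3 drops to a single bond, and C9-C6 drops to a single bond. The step drawn here, read from left to right, is a 1,3-dipolar cycloaddition of a nitrone to an alkene. In the drawn product, C8, N3, O7, C6 and C9 stand in a ring of five atoms; C8 carries the vinyl group, and C6 and C9 each carry a cyano group.

What has to be known before any barrier is trusted? Its level, to begin with. The saddle point and the minima on both sides were optimised at B3LYP-D3(BJ)/def2-SVP, and at the saddle point, which is the endo one, the reacting atoms form a ring of five atoms. Every other level here is a single point on those structures. Three questions stay open. How high is the barrier at the level of the optimisation? What does each other level give? How far does each value lie from that reference?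

For the energies, what follows is electronic energy at B3LYP-D3(BJ)/def2-SVP in the gas phase, with each barrier counted from the separated molecules, wherever nothing else is named. The optimised saddle point stands at a 4.9 kcal/mol barrier at B3LYP-D3(BJ)/def2-SVP in the gas phase, in electronic energy, above the separated molecules.

Now the other levels, one functional after another. On the same basis set, a second functional gives a 2.0 kcal/mol barrier at PBE0-D3(BJ)/def2-SVP//B3LYP-D3(BJ)/def2-SVP in the gas phase, in electronic energy, above the separated molecules. A further functional comes with two basis sets, and the calculation gives a 2.6 kcal/mol barrier at M06-2X/6-31G(d)//B3LYP-D3(BJ)/def2-SVP in the gas phase, in electronic energy, above the separated molecules. Its second basis set brings a 5.7 kcal/mol barrier at M06-2X/6-311+G(d,p)//B3LYP-D3(BJ)/def2-SVP in the gas phase, in electronic energy, above the separated molecules. The remaining functional also comes with two basis sets, beginning with an 8.1 kcal/mol barrier at ωB97X-D/6-311+G(d,p)//B3LYP-D3(BJ)/def2-SVP in the gas phase, in electronic energy, above the separated molecules. Its other basis set brings a 10.1 kcal/mol barrier at ωB97X-D/def2-TZVP//B3LYP-D3(BJ)/def2-SVP in the gas phase, in electronic energy, above the separated molecules.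

What about the two ends of the path, taken in the same order? The reference level has a reaction energy of -17.3 kcal/mol at B3LYP-D3(BJ)/def2-SVP in the gas phase, in electronic energy, between the separate, relaxed molecules of the two sides. Next comes a reaction energy of -24.6 kcal/mol at PBE0-D3(BJ)/def2-SVP//B3LYP-D3(BJ)/def2-SVP in the gas phase, in electronic energy, between the separate, relaxed molecules of the two sides. The following pair of single points has a reaction energy of -29.6 kcal/mol at M06-2X/6-31G(d)//B3LYP-D3(BJ)/def2-SVP in the gas phase, in electronic energy, between the separate, relaxed molecules of the two sides and a reaction energy of -25.5 kcal/mol at M06-2X/6-311+G(d,p)//B3LYP-D3(BJ)/def2-SVP in the gas phase, in electronic energy, between the separate, relaxed molecules of the two sides. The final pair has a reaction energy of -22.3 kcal/mol at ωB97X-D/6-311+G(d,p)//B3LYP-D3(BJ)/def2-SVP in the gas phase, in electronic energy, between the separate, relaxed molecules of the two sides and a reaction energy of -20.8 kcal/mol at ωB97X-D/def2-TZVP//B3LYP-D3(BJ)/def2-SVP in the gas phase, in electronic energy, between the separate, relaxed molecules of the two sides.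

That leaves the third question, how far each barrier lies from the reference. Take the level on the shared basis set. With B3LYP-D3(BJ)/def2-SVP as the reference, PBE0-D3(BJ)/def2-SVP//B3LYP-D3(BJ)/def2-SVP gives a barrier, counted from the separated molecules, that is 2.9 kcal/mol lower, in electronic energy in the gas phase. Then comes the next pair, one basis set at a time. With B3LYP-D3(BJ)/def2-SVP as the reference, M06-2X/6-31G(d)//B3LYP-D3(BJ)/def2-SVP gives a barrier, counted from the separated molecules, that is 2.3 kcal/mol lower, in electronic energy in the gas phase. With B3LYP-D3(BJ)/def2-SVP as the reference, M06-2X/6-311+G(d,p)//B3LYP-D3(BJ)/def2-SVP moves the barrier, counted from the separated molecules, by no more than 0.8 kcal/mol, in electronic energy in the gas phase: the two values count as about the same. The final pair remains. With B3LYP-D3(BJ)/def2-SVP as the reference, ωB97X-D/6-311+G(d,p)//B3LYP-D3(BJ)/def2-SVP gives a barrier, counted from the separated molecules, that is 3.2 kcal/mol higher, in electronic energy in the gas phase. With B3LYP-D3(BJ)/def2-SVP as the reference, ωB97X-D/def2-TZVP//B3LYP-D3(BJ)/def2-SVP gives a barrier, counted from the separated molecules, that is 5.2 kcal/mol higher, in electronic energy in the gas phase.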